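Look first at the two five-membered rings on the board, `C[C:9]1=[CH:1][CH:6]=[CH:7]C1` and `CO[C:9]1=[CH:1][CH:6]=[CH:7]C1`; each of them meets acetaldehyde, `C[CH:2]=[O:5]`. What differs between your two members? One group on C9: the methyl member carries a methyl group there, and the methoxy member carries a methoxy group. Where does that group sit relative to the reacting atoms? Right on one of them. Two bonds form in this step: C7-C2 forms at the carbonyl carbon, and C9-O5 forms at the carbonyl oxygen, on the very carbon that holds the group.

What would a forecaster make of this, seeing the structures alone? The forecaster reasoned that the reaction would depend on how well the diene could donate into the carbonyl. It thought that C7 would attack the electrophilic carbon C2. The forecaster judged methoxy to be a strong donor through its oxygen lone pair. That group should push electron density onto the far terminus C7. The forecaster thought methyl a much weaker donor. The methoxy member was therefore expected to reach a more stabilized transition state and the lower barrier. The forecaster guessed a size for that gap as well.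

The level is ωB97M-V/def2-TZVP//B3LYP-D3(BJ)/def2-SVP in the gas phase and the energies are given in electronic energy, unless something else is named; a barrier is counted from the separated molecules. Each member's transition state is the exo one; the endo paths are not compared here. The blind forecast that the methoxy member would have the lower barrier holds: the barrier in electronic energy above the separated molecules at ωB97M-V/def2-TZVP//B3LYP-D3(BJ)/def2-SVP in the gas phase for the methoxy member, 16.6 kcal/mol, is lower than that for the methyl member, 19.5 kcal/mol. And how wide is the gap? In the calculation, the barrier in electronic energy above the separated molecules at ωB97M-V/def2-TZVP//B3LYP-D3(BJ)/def2-SVP in the gas phase of the methoxy member lies 2.9 kcal/mol below that of the methyl member. The blind forecast of 3.0 kcal/mol for the gap by which the methoxy member would lie below the other, both barriers taken in electronic energy above the separated molecules at ωB97M-V/def2-TZVP//B3LYP-D3(BJ)/def2-SVP in the gas phase, came out 0.1 kcal/mol too large, which counts as a hit.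

Now open up the two transition states and go through the bonds one at a time. Bond orders are Wiberg bond orders in the IAO basis, at B3LYP-D3(BJ)/def2-SVP. The bond to ask about next is the one that closes on the carbon holding the group, C9-O5. The calculation finds that the share of its change in bond order that C9-O5 has made at the transition state of the methyl member, 34%, is larger than that at the transition state of the methoxy member, 27%. What about C7-C2, at the other end of the diene, and the mean of the two forming bonds? The two members are about the same in the mean share of their change in bond order that the two forming bonds have made and the share of its change in bond order that C7-C2 has made, all at the transition state. Now compare the two new bonds inside each member. At the transition state of the methyl member, C7-C2 is further along than C9-O5, and at the transition state of the methoxy member, C7-C2 is further along than C9-O5.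

How evenly do the bonds change? Here, the synchronicity at the transition state of the methyl member, 0.76, is larger than that at the transition state of the methoxy member, 0.64. And where on the path does each saddle point stand? The transition state is central in both members. Where does the step end? The reaction energy in electronic energy between the separate, relaxed molecules of the two sides at ωB97M-V/def2-TZVP//B3LYP-D3(BJ)/def2-SVP in the gas phase for the methyl member, -13.0 kcal/mol, and that for the methoxy member, -13.2 kcal/mol, are about the same. One last look at the barriers: the barrier in electronic energy above the separated molecules at B3LYP-D3(BJ)/def2-SVP in the gas phase for the methoxy member, 13.4 kcal/mol, is lower than that for the methyl member, 16.2 kcal/mol.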